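Which bonds does the step `N#CC[N:7]=[N+:1]=[N-:6].C[C:4]#[C:5]C=O>>C[c:4]1[n:6][n:1][n:7](CC#N)[c:5]1C=O` make and break, and what barrier does it carry?

The step drawn here, read from left to right, is a 1,3-dipolar cycloaddition of an azide to an alkyne.

Two bonds have to be made, N7-C5 and N6-C4, and the drawing shows no bond that breaks. The azide `N#CC[N:7]=[N+:1]=[N-:6]` is a chain of three nitrogens: N7 carries a methylene group with a cyano group on it, the central N1 has the formal positive charge, and the terminal N6 has the formal negative charge. The alkyne `C[C:4]#[C:5]C=O` has its triple bond between C4 and C5, with a methyl group on C4 and a formyl group on C5. N7 bonds to C5, and N6 bonds to C4. What is new in the product `C[c:4]1[n:6][n:1][n:7](CC#N)[c:5]1C=O` is a five-membered triazole ring, in which C5-C4 and N1-N6 are ring bonds and the formal charges of the azide are gone; the ring nitrogen N7 bears the cyanomethyl group beside C5 with its formyl group, and C4 bears the methyl group beside N6.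

In this class two molecules meet at the saddle point; its barriers here are measured from the separated molecules, at B3LYP-D3(BJ)/def2-SVP, gas phase, on that level's own geometries and harmonic frequencies.

A barrier with zero-point energy is the electronic barrier plus the change in the energy that vibrations retain at absolute zero.

+1.1 kcal/mol: that is the correction of this step, whose barrier is 8.6 kcal/mol in electronic energy and 9.7 kcal/mol with zero-point energy.

Four in five of 177 counted steps of the class show a correction from +0.5 kcal/mol to +0.9 kcal/mol, median +0.7 kcal/mol; this step's correction lies over that range.

To estimate a further step of this class, add 0.7 kcal/mol to its electronic barrier and expect to be within 0.2 kcal/mol, as for at least four in five counted steps.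

Here: 9.3 kcal/mol by the sum, 9.7 kcal/mol by the calculation: 0.4 kcal/mol apart, outside the margin.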